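A: One position varies here, a single carbon of the aryl ring, and ten groups are tried on it: methoxycarbonyl, methoxycarbonyloxy, methoxymethyl, 3-furyl, acetoxy, propanoyl, cyclopropyl, fluoro, trifluoroacetyl and oxazol-2-yl. Take the methoxycarbonyl member as drawn: `COC(=O)c1ccc[c:7]([O:2]/[C:4](C(F)(F)F)=[N:1]/C)c1>>COC(=O)c1ccc[c:7]([N:1](C)[C:4](C(F)(F)F)=[O:2])c1`.

B: What happens in every member, whichever group is on the ring?

A: The aryl group moves from oxygen to nitrogen. C7-N1 forms and C7-O2 breaks. O2-C4 rises to a double bond and C4-N1 drops to a single bond. The trifluoromethyl group stays on C4 and the methyl group stays on N1.

B: Where does the varied group stand relative to those atoms?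

A: Meta to C7: one ring carbon lies between C7 and the carbon that carries the group. The acetoxy reactant shows the arrangement: `C/N=C(/Oc1cccc(OC(C)=O)c1)C(F)(F)F`. As drawn, no bond of the group itself forms or breaks.

B: Then sort the members by what is joined to the ring.

A: Three put a carbonyl carbon there: methoxycarbonyl, propanoyl and trifluoroacetyl. Two put an oxygen there, with a carbonyl one atom out: methoxycarbonyloxy and acetoxy. Three put a second ring there: 3-furyl and oxazol-2-yl are five-membered, and cyclopropyl is three-membered. That leaves methoxymethyl, with a saturated carbon on the ring, and fluoro, a single atom.

B: How high is the climb to the saddle point, and does the link to the ring make a difference?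

A: For all that comes, the level is ωB97M-V/def2-TZVP//B3LYP-D3(BJ)/def2-SVP in the gas phase, the energies are given in electronic energy and a barrier is counted from the minimum at the reactant end of the path, unless something else is named. The methoxycarbonyl unit sits directly on the ring in one member and through an oxygen in another. The barrier in electronic energy above the minimum at the reactant end of the path at ωB97M-V/def2-TZVP//B3LYP-D3(BJ)/def2-SVP in the gas phase for the methoxycarbonyloxy member, 43.5 kcal/mol, is lower than that for the methoxycarbonyl member, 44.8 kcal/mol.

B: And the other oxygen-linked group, beside a carbonyl-linked one?

A: The barrier in electronic energy above the minimum at the reactant end of the path at ωB97M-V/def2-TZVP//B3LYP-D3(BJ)/def2-SVP in the gas phase for the acetoxy member, 43.2 kcal/mol, is lower than that for the propanoyl member, 44.3 kcal/mol.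

B: Now a carbonyl-linked group against a five-membered ring.

A: The barrier in electronic energy above the minimum at the reactant end of the path at ωB97M-V/def2-TZVP//B3LYP-D3(BJ)/def2-SVP in the gas phase for the oxazol-2-yl member, 45.1 kcal/mol, is higher than that for the trifluoroacetyl member, 43.8 kcal/mol.

B: The three-membered ring against the single atom?

A: The barrier in electronic energy above the minimum at the reactant end of the path at ωB97M-V/def2-TZVP//B3LYP-D3(BJ)/def2-SVP in the gas phase for the cyclopropyl member, 45.4 kcal/mol, is higher than that for the fluoro member, 44.3 kcal/mol.

B: Two are left, methoxymethyl and 3-furyl.

A: The barrier in electronic energy above the minimum at the reactant end of the path at ωB97M-V/def2-TZVP//B3LYP-D3(BJ)/def2-SVP in the gas phase for the methoxymethyl member, 44.7 kcal/mol, and that for the 3-furyl member, 45.1 kcal/mol, are about the same. Over all ten members the calculation spans a range of 2.2 kcal/mol between the lowest and the highest value of the barrier in electronic energy above the minimum at the reactant end of the path at ωB97M-V/def2-TZVP//B3LYP-D3(BJ)/def2-SVP in the gas phase in the series.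

B: Does the reaction energy change from member to member along with the barrier? Give it to me by group.

A: With oxygen on the ring, the calculation has a reaction energy for the acetoxy member of -19.5 kcal/mol in electronic energy between the minima at the two ends of the path at ωB97M-V/def2-TZVP//B3LYP-D3(BJ)/def2-SVP in the gas phase and a reaction energy for the methoxycarbonyloxy member of -19.1 kcal/mol in electronic energy between the minima at the two ends of the path at ωB97M-V/def2-TZVP//B3LYP-D3(BJ)/def2-SVP in the gas phase. The carbonyl-linked groups come with a reaction energy for the methoxycarbonyl member of -18.2 kcal/mol in electronic energy between the minima at the two ends of the path at ωB97M-V/def2-TZVP//B3LYP-D3(BJ)/def2-SVP in the gas phase, a reaction energy for the propanoyl member of -18.9 kcal/mol in electronic energy between the minima at the two ends of the path at ωB97M-V/def2-TZVP//B3LYP-D3(BJ)/def2-SVP in the gas phase and a reaction energy for the trifluoroacetyl member of -18.0 kcal/mol in electronic energy between the minima at the two ends of the path at ωB97M-V/def2-TZVP//B3LYP-D3(BJ)/def2-SVP in the gas phase. The second rings come with a reaction energy for the 3-furyl member of -18.6 kcal/mol in electronic energy between the minima at the two ends of the path at ωB97M-V/def2-TZVP//B3LYP-D3(BJ)/def2-SVP in the gas phase, a reaction energy for the oxazol-2-yl member of -18.2 kcal/mol in electronic energy between the minima at the two ends of the path at ωB97M-V/def2-TZVP//B3LYP-D3(BJ)/def2-SVP in the gas phase and a reaction energy for the cyclopropyl member of -18.0 kcal/mol in electronic energy between the minima at the two ends of the path at ωB97M-V/def2-TZVP//B3LYP-D3(BJ)/def2-SVP in the gas phase. The remaining pair has a reaction energy for the methoxymethyl member of -18.6 kcal/mol in electronic energy between the minima at the two ends of the path at ωB97M-V/def2-TZVP//B3LYP-D3(BJ)/def2-SVP in the gas phase and a reaction energy for the fluoro member of -18.3 kcal/mol in electronic energy between the minima at the two ends of the path at ωB97M-V/def2-TZVP//B3LYP-D3(BJ)/def2-SVP in the gas phase.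

B: Next the saddle point itself. What distances does the migrating carbon have to its two neighbours?

A: The optimised structures have C7-N1 at 1.90 Å and C7-O2 at 1.77 Å at the transition state of the trifluoroacetyl member, and C7-N1 at 1.93 Å and C7-O2 at 1.81 Å at the transition state of the cyclopropyl member. One convention for what comes next: bond orders are Wiberg bond orders in the IAO basis, at B3LYP-D3(BJ)/def2-SVP.

B: Then how far have the two bonds come in the acetoxy member?

A: In that member, the two forming and breaking bonds have made 47% of their change in bond order on average at the transition state of the acetoxy member.

B: Which of C7-N1 and C7-O2 has come further there?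

A: C7-O2 and C7-N1 are about equally far along at the transition state of the acetoxy member.

B: How evenly do the bonds change in other members?

A: The calculation has a synchronicity of 0.95 at the transition state of the 3-furyl member, and a synchronicity of 0.98 at the transition state of the methoxycarbonyl member.

B: And where does the saddle point stand on the path across the series?

A: The transition state is central in all ten members.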